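Start with the ring of the reacting atoms. At the saddle point of `CO/[CH:8]=[CH:6]/[CH:2]=[CH2:5].O=C1C=CC(=O)[CH:4]=[C:7]1Cl>>CO[C@@H:8]1[CH:6]=[CH:2][CH2:5][C@H:4]2C(=O)C=CC(=O)[C@@:7]12Cl`, six atoms form it: C5, C2, C6, C8, C7 and C4. As drawn, from left to right, this step is a Diels-Alder reaction.

What can you read off the structures? The open chain carries a methoxy group on C8, and its other end, C5, is a methylene end. The second molecule is a ring of six atoms with two carbonyl groups, and C7 in that ring bears the chlorine. Which bonds must change? Two bonds form, C5-C4 and C8-C7. C4-C7 drops to a single bond, C6-C8 drops to a single bond and C5-C2 drops to a single bond, while C2-C6 rises to a double bond. The product has a new carbon ring of six atoms, with the chlorine still on C7 and the methoxy group still on C8. The transition state is exo: the ring that holds C4 and C7 points away from C2 and C6, the two inner carbons of the chain.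

The saddle point and the minima on both sides were optimised at B3LYP-D3(BJ)/def2-SVP, and you keep those geometries throughout: every other level here is a single point on them. Three questions stand open. What does each of the other levels do to the barrier? How high is the barrier at each level? And what does each level give for the reaction energy? A word on the figures: energies are given in electronic energy at B3LYP-D3(BJ)/def2-SVP in the gas phase, unless something else is named, and a barrier is counted from the separated molecules.

Begin with M06-2X/6-31G(d). From B3LYP-D3(BJ)/def2-SVP to M06-2X/6-31G(d)//B3LYP-D3(BJ)/def2-SVP the barrier, counted from the separated molecules, rises by 3.8 kcal/mol; both barriers are in electronic energy in the gas phase.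

Now take another functional, at ωB97X-D/6-311+G(d,p). From B3LYP-D3(BJ)/def2-SVP to ωB97X-D/6-311+G(d,p)//B3LYP-D3(BJ)/def2-SVP the barrier, counted from the separated molecules, rises by 6.1 kcal/mol; both barriers are in electronic energy in the gas phase.

Next, keep that functional and change the basis set, which brings you to ωB97X-D/def2-TZVP. From B3LYP-D3(BJ)/def2-SVP to ωB97X-D/def2-TZVP//B3LYP-D3(BJ)/def2-SVP the barrier, counted from the separated molecules, rises by 9.1 kcal/mol; both barriers are in electronic energy in the gas phase.

So how high is the barrier itself? Take the levels in the same order, beginning with the geometry's own. With the saddle point and the minima on both sides kept as optimised at B3LYP-D3(BJ)/def2-SVP, the barrier in electronic energy above the separated molecules in the gas phase comes to 5.8 kcal/mol at B3LYP-D3(BJ)/def2-SVP, 9.6 kcal/mol at M06-2X/6-31G(d), 11.9 kcal/mol at ωB97X-D/6-311+G(d,p) and 14.9 kcal/mol at ωB97X-D/def2-TZVP.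

Now set the product `CO[C@@H]1C=CC[C@H]2C(=O)C=CC(=O)[C@@]12Cl` against its two reactants. The calculation has a reaction energy of -35.7 kcal/mol at B3LYP-D3(BJ)/def2-SVP in the gas phase, in electronic energy, between the separate, relaxed molecules of the two sides. Next comes a reaction energy of -41.1 kcal/mol at M06-2X/6-31G(d)//B3LYP-D3(BJ)/def2-SVP in the gas phase, in electronic energy, between the separate, relaxed molecules of the two sides. Then you have a reaction energy of -38.4 kcal/mol at ωB97X-D/6-311+G(d,p)//B3LYP-D3(BJ)/def2-SVP in the gas phase, in electronic energy, between the separate, relaxed molecules of the two sides. And the list closes with a reaction energy of -34.1 kcal/mol at ωB97X-D/def2-TZVP//B3LYP-D3(BJ)/def2-SVP in the gas phase, in electronic energy, between the separate, relaxed molecules of the two sides.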